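In `N#C[C:7]1=[CH:1][CH:6]=[CH:3]C1.FC(F)(F)[CH:2]=[O:5]>>N#C[C@@:7]12C[C@@H:3]([CH:6]=[CH:1]1)[C@H:2](C(F)(F)F)[O:5]2` the bonds to be made are C3-C2 and C7-O5; the other four bonds that change, C6-C1, C3-C6, C1-C7 and C2-O5, change in order. As drawn, from left to right, this step is a hetero-Diels-Alder reaction of a diene with a heterodienophile.

The diene, `N#C[C:7]1=[CH:1][CH:6]=[CH:3]C1`, is a cyclopentadiene: a ring of five atoms made up of C7, C1, C6, C3 and one methylene carbon, which joins C3 to C7. C1-C7 and C3-C6 are double bonds, linked by the single bond C6-C1. The ends of this diene unit are C7 and C3, and they differ as drawn: C7 carries the cyano group, whereas C3 carries a hydrogen. C1 and C6 each carry one hydrogen. The heterodienophile, `[O:5]=[CH:2]C(F)(F)F`, is trifluoroacetaldehyde. Its double bond is C2-O5, and C2 also carries a hydrogen and the trifluoromethyl group.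

The two molecules are joined end to end. The carbon end of the heterodienophile, C2, meets C3, so C3-C2 forms. Its oxygen end, O5, meets the cyano-bearing C7, so C7-O5 forms. C3-C6, C1-C7 and C2-O5 each drop to a single bond, and C6-C1 rises to a double bond.

The product, `N#C[C@:7]12[CH:1]=[CH:6][C@H:3](C1)[C@H:2](C(F)(F)F)[O:5]2`, is bicyclic, with the methylene carbon as a bridge between C3 and C7. C7 now bears the cyano group, O5, C1 and the bridge; C3 bears its hydrogen, C2, C6 and the bridge; C2 bears O5, C3, its hydrogen and the trifluoromethyl group. The transition state is exo, and at this saddle point the reacting atoms form a ring of six atoms.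

Barriers from the separated molecules, in electronic energy, in the gas phase, on geometries optimised at B3LYP-D3(BJ)/def2-SVP. -7.0 kcal/mol: by so much this step's barrier moves from B3LYP/def2-SVP, 20.0 kcal/mol, to B3LYP-D3(BJ)/def2-SVP, 13.0 kcal/mol. Among the 638 steps of its class computed alike the median move is -7.2 kcal/mol; between -8.9 kcal/mol and -6.0 kcal/mol lie eight of ten: this step lies inside that span. In eight of ten or more of these steps the class's median, added to the barrier at B3LYP/def2-SVP, gave the barrier at B3LYP-D3(BJ)/def2-SVP to within 1.7 kcal/mol: on a next step of the class computed alike allow for that much. On this step itself 20.0 kcal/mol with the median added gives 12.8 kcal/mol, 0.2 kcal/mol from the 13.0 kcal/mol at B3LYP-D3(BJ)/def2-SVP: within that allowance.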